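How does this nitrile oxide join onto this alkyne to give a ring, and how high is the climb on the way?

Two bonds have to be made in `C[Si](C)(C)[C:3]#[N+:1][O-:5].C[C:4]#[CH:2]>>C[Si](C)(C)[c:3]1[n:1][o:5][c:4](C)[cH:2]1`: C3-C2 and O5-C4. The step drawn here, read from left to right, is a 1,3-dipolar cycloaddition of a nitrile oxide to an alkyne.

Let us read the two molecules slowly, atom by atom. In `C[Si](C)(C)[C:3]#[N+:1][O-:5]`, C3 carries the trimethylsilyl group and is joined by a triple bond to N1, which bears the formal positive charge. N1 is joined in turn to O5, which bears the formal negative charge. So C3, N1 and O5 make a chain with a carbon at one end and an oxygen at the other. In `C[C:4]#[CH:2]`, C2 and C4 are joined by a triple bond; C2 carries a hydrogen and C4 carries the methyl group.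

Now put the two side by side. The ends of that chain take up the new bonds: C3 joins C2, and O5 joins C4. The product `C[c:4]1[cH:2][c:3]([Si](C)(C)C)[n:1][o:5]1` holds a five-membered ring. Going round it you meet C3, N1, O5, C4 and C2, with the silyl group still on C3 and the methyl group still on C4. C3-N1, N1-O5 and C2-C4 stand in that ring as well, and nothing is drawn as breaking.

Three things stay open from the drawing alone: where the transition state lies on the path, how high it stands, and what the two forming bonds look like there. For the numbers to come, a word on what they mean: unless something else is named, an energy here is an electronic energy at B3LYP-D3(BJ)/def2-SVP in the gas phase, and a barrier is counted from the complex of the two partners. Also, the bond orders are of Wiberg's kind, in the IAO basis.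

Now follow the path from the reactant end, with an eye on the pairs C3 and C2, O5 and C4. At 1% of the stretch of the path in which the bonds change the electronic energy at B3LYP-D3(BJ)/def2-SVP in the gas phase is 15.0 kcal/mol above the complex of the two partners, with C3-C2 at 2.49 Å (bond order 0.07), O5-C4 at 2.55 Å (0.05).

Where does the transition state lie? The transition state comes at 26% of the stretch of the path in which the bonds change.

How high does it stand? The calculation finds a barrier of 22.1 kcal/mol in electronic energy above the complex of the two partners at B3LYP-D3(BJ)/def2-SVP in the gas phase. Right beside it stands a barrier of 24.7 kcal/mol in electronic energy above the complex of the two partners at ωB97M-V/def2-TZVP//B3LYP-D3(BJ)/def2-SVP in the gas phase.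

And how far have the two forming bonds, C3-C2 and O5-C4, come at that point? The two forming bonds have made 22% of their change in bond order at the transition state, on average: by that measure (under 40% early, over 60% late) it is early; where it lies on the way, in per cent of the stretch, is another measure. Along the path the bonds change in one stage.

Now look again at C3, C2, O5 and C4, the atoms of the two new bonds. At 98% of the stretch of the path in which the bonds change the electronic energy at B3LYP-D3(BJ)/def2-SVP in the gas phase is 53.2 kcal/mol below the complex of the two partners, with C3-C2 at 1.48 Å (bond order 1.19), O5-C4 at 1.46 Å (1.05). The point at 98% of that stretch is not the path's end: its energy stands 8.0 kcal/mol above the minimum at the product end of the path. The whole step comes with a reaction energy of -61.2 kcal/mol in electronic energy between the minima at the two ends of the path at B3LYP-D3(BJ)/def2-SVP in the gas phase.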